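`C[C:7](C)=[N:4]/[C:8](O)=[CH:9]\N`

Which bonds have to be made or changed here? Ask that of C7-C9, C8-C9, C8-N4 and C7-N4 as you read the step: `C[C:7](C)=[N:4]/[C:8](O)=[CH:9]\N>>C[C:7]1(C)[N:4]=[C:8](O)[CH:9]1N`. The steps of one class all share one pattern of changing bonds between the same elements; in this step a carbon-carbon bond forms, a carbon-nitrogen single bond becomes a double bond, a carbon-carbon double bond becomes a single bond and a carbon-nitrogen double bond becomes a single bond; the members are steps that start from one molecule, taken from a public data set and computed anew. Of a structure only the changing bonds, and which of them have an atom in common, decide on membership; 10 non-hydrogen atoms is the largest member's size.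

What do you have at the start? An open chain, with no ring anywhere. C7 carries two methyl groups and is double-bonded to N4. N4 has a single bond to C8. C8 carries a hydroxyl group and is double-bonded to C9, and C9 carries an amino group and one hydrogen. Which atoms meet? C7 and C9, the two ends of that four-atom stretch: C7-C9 forms. Around it, C7-N4 drops to a single bond, C8-C9 drops to a single bond, and C8-N4 rises to a double bond. Does anything break outright? No: three bonds change order and one is new. At the saddle point the reacting atoms form a ring of four atoms. The product is a four-membered ring with one double bond, between C8 and N4: C7 is now a ring carbon with two methyl groups, C8 bears the hydroxyl group, and C9 bears the amino group and its hydrogen.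

Gas phase, electronic energies, barriers from the minimum at the reactant end of the path; the geometries come from B3LYP-D3(BJ)/def2-SVP. From M06-2X/def2-TZVP to ωB97M-V/def2-TZVP this step's barrier goes from 43.9 kcal/mol to 42.0 kcal/mol: by -1.9 kcal/mol. That move has a median of -2.1 kcal/mol in its class (289 steps computed alike) and runs from -2.8 kcal/mol to -1.5 kcal/mol in eight of ten: this step lies inside that span. What carries over to a next step computed alike is the barrier at M06-2X/def2-TZVP plus the class's median, with an allowance of 0.7 kcal/mol, as an estimate of the barrier at ωB97M-V/def2-TZVP: of the steps counted, eight of ten or more bear that out. Left as it stands, this step's 43.9 kcal/mol at M06-2X/def2-TZVP lies 1.9 kcal/mol from its barrier at ωB97M-V/def2-TZVP; with the median added the sum reads 41.8 kcal/mol and misses by 0.2 kcal/mol: within the allowance. This step is one of the 289 steps counted.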